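I start with the bonds in `C[N+:2](=[CH2:6])[N-:1]C(=O)C(F)(F)F.c1cc(C[C:9]#[CH:8])co1>>C[N:2]1[CH2:6][C:9](Cc2ccoc2)=[CH:8][N:1]1C(=O)C(F)(F)F`. C6-C9 is a new bond. N1-C8 is a new bond. C6-N2 drops to a single bond. C9-C8 is drawn triple on the left and double on the right. On the left, N2 carries the positive formal charge and N1 the negative one. On the right, both are neutral. N1 bears the trifluoroacetyl group and N2 bears a methyl group. C9 bears the methylene link to the furan ring, and C8 bears a hydrogen. So C6 ends up on the substituted alkyne carbon and N1 on the terminal one. The product holds a five-membered ring.

The step drawn here, read from left to right, is a 1,3-dipolar cycloaddition of an azomethine imine to an alkyne.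

Now I put my questions. How high is the barrier at this one saddle point? Which number do I mean when I say barrier? How far does that number move when I change the kind of energy, the level or the medium? Where does the step land?

I commit to a convention before I quote anything: what follows is electronic energy at ωB97M-V/def2-TZVP on geometries from B3LYP-D3(BJ)/def2-SVP in the gas phase, with each barrier counted from the separated molecules, wherever nothing else is named. My starting number is an 11.3 kcal/mol barrier in electronic energy above the separated molecules at ωB97M-V/def2-TZVP//B3LYP-D3(BJ)/def2-SVP in the gas phase.

Now I climb through the kinds of energy, one rung at a time. The next rung is a 12.4 kcal/mol barrier in electronic energy with zero-point energy above the separated molecules at ωB97M-V/def2-TZVP//B3LYP-D3(BJ)/def2-SVP in the gas phase. Then I write down a 12.0 kcal/mol barrier in enthalpy above the separated molecules at ωB97M-V/def2-TZVP//B3LYP-D3(BJ)/def2-SVP in the gas phase. The rung after that is a 25.8 kcal/mol barrier in free energy (harmonic, 1 atm) above the separated molecules at ωB97M-V/def2-TZVP//B3LYP-D3(BJ)/def2-SVP in the gas phase. The treatment of the low modes gives me a 26.8 kcal/mol barrier in free energy (low modes after Grimme, 1 atm) above the separated molecules at ωB97M-V/def2-TZVP//B3LYP-D3(BJ)/def2-SVP in the gas phase.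

One choice remains. The standard state of a dissolved species is the fixed concentration at which its free energy is quoted. Moving to that reference, I get a 23.9 kcal/mol barrier in free energy (harmonic, 1 M) above the separated molecules at ωB97M-V/def2-TZVP//B3LYP-D3(BJ)/def2-SVP in the gas phase. Both choices at once leave me with a 24.9 kcal/mol barrier in free energy (low modes after Grimme, 1 M) above the separated molecules at ωB97M-V/def2-TZVP//B3LYP-D3(BJ)/def2-SVP in the gas phase.

Now I hold the geometries still and swap the method. With the saddle point and the minima on both sides kept as optimised at B3LYP-D3(BJ)/def2-SVP, the barrier in electronic energy above the separated molecules in the gas phase comes to 5.1 kcal/mol at B3LYP-D3(BJ)/def2-SVP, 4.2 kcal/mol at PBE0-D3(BJ)/def2-SVP, 10.5 kcal/mol at ωB97X-D/6-311+G(d,p) and 11.3 kcal/mol at ωB97M-V/def2-TZVP. I check the others against the level of the geometry itself. From B3LYP-D3(BJ)/def2-SVP to PBE0-D3(BJ)/def2-SVP//B3LYP-D3(BJ)/def2-SVP the barrier, counted from the separated molecules, moves by 0.9 kcal/mol: the two values count as about the same; both barriers are in electronic energy in the gas phase. For the other range-separated comparison I note that from B3LYP-D3(BJ)/def2-SVP to ωB97X-D/6-311+G(d,p)//B3LYP-D3(BJ)/def2-SVP the barrier, counted from the separated molecules, rises by 5.4 kcal/mol; both barriers are in electronic energy in the gas phase.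

Last come the continuum solvents, taken in pairs. Going from the gas phase to a conductor-like polarizable continuum model of acetonitrile at B3LYP-D3(BJ)/def2-SVP, in electronic energy, raises the barrier, counted from the separated molecules, by 4.7 kcal/mol. Then the second model of that solvent: going from the gas phase to the SMD (solvation model based on density) continuum model of acetonitrile at B3LYP-D3(BJ)/def2-SVP, in electronic energy, raises the barrier, counted from the separated molecules, by 4.5 kcal/mol. I turn to the other solvent. Going from the gas phase to a conductor-like polarizable continuum model of toluene at B3LYP-D3(BJ)/def2-SVP, in electronic energy, raises the barrier, counted from the separated molecules, by 2.6 kcal/mol. Its second model completes the set: going from the gas phase to the SMD (solvation model based on density) continuum model of toluene at B3LYP-D3(BJ)/def2-SVP, in electronic energy, raises the barrier, counted from the separated molecules, by 2.3 kcal/mol.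

That leaves the place where the step leads. The path ends with a -55.9 kcal/mol reaction energy in electronic energy between the minima at the two ends of the path at B3LYP-D3(BJ)/def2-SVP in the gas phase. The step has a -56.0 kcal/mol reaction energy in electronic energy between the minima at the two ends of the path at ωB97M-V/def2-TZVP//B3LYP-D3(BJ)/def2-SVP in the gas phase.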